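`CC(C)CCC[S@H+:2][SiH2-:6]`

A: Start with the left side. S2 carries a branched alkyl chain, the silicon Si6 and the hydrogen H2, and it bears a formal plus charge. Si6 carries two hydrogens of its own and a formal minus charge.

B: And the right side? Write the step out.

A: As drawn: `CC(C)CCC[S@H+:2][SiH2-:6]>>CC(C)CCC[S:2][SiH3:6]`. On the right, the former H2 stands on Si6 and both formal charges are gone. The alkyl chain is on S2 on both sides.

B: So the S2-H2 bond breaks and the Si6-H2 bond forms, while S2 and Si6 are joined on both sides.

A: As drawn, from left to right, this step is a shift of a hydrogen from sulfur to silicon in the Lewis adduct of a silylene with a single thiol molecule, the second half of the insertion into the S-H bond, computed in the gas phase.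

B: At which level was the geometry found?

A: The saddle point and the minima on both sides were optimised at B3LYP-D3(BJ)/def2-SVP. Every other level here is a single point on those geometries.

B: Then two questions are open. How high is the barrier for carrying H2 across to Si6, and how far does that number differ from level to level?

A: Here the level is B3LYP-D3(BJ)/def2-SVP in the gas phase, energies are told in electronic energy and a barrier is measured from the reactant at its lowest located minimum, save where something else is named.

B: Take the shifts before the barriers themselves. Which level comes up first?

A: From B3LYP-D3(BJ)/def2-SVP to B3LYP/6-31G(d)//B3LYP-D3(BJ)/def2-SVP the barrier, counted from the reactant at its lowest located minimum, rises by 1.7 kcal/mol; both barriers are in electronic energy in the gas phase.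

B: And the next level along?

A: From B3LYP-D3(BJ)/def2-SVP to B3LYP-D3(BJ)/6-31G(d)//B3LYP-D3(BJ)/def2-SVP the barrier, counted from the reactant at its lowest located minimum, rises by 2.3 kcal/mol; both barriers are in electronic energy in the gas phase.

B: Now a level with another functional and another basis set.

A: From B3LYP-D3(BJ)/def2-SVP to PBE0-D3(BJ)/def2-TZVP//B3LYP-D3(BJ)/def2-SVP the barrier, counted from the reactant at its lowest located minimum, moves by 0.7 kcal/mol: the two values count as about the same; both barriers are in electronic energy in the gas phase.

B: And the last of the four?

A: From B3LYP-D3(BJ)/def2-SVP to ωB97X-D/6-311+G(d,p)//B3LYP-D3(BJ)/def2-SVP the barrier, counted from the reactant at its lowest located minimum, rises by 1.7 kcal/mol; both barriers are in electronic energy in the gas phase.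

B: Now the barriers themselves, starting from the geometry's own level and keeping the same order.

A: The barrier in electronic energy above the reactant at its lowest located minimum in the gas phase, always with the saddle point and the minima on both sides as optimised at B3LYP-D3(BJ)/def2-SVP, comes to 15.8 kcal/mol at B3LYP-D3(BJ)/def2-SVP, 17.5 kcal/mol at B3LYP/6-31G(d), 18.1 kcal/mol at B3LYP-D3(BJ)/6-31G(d), 16.5 kcal/mol at PBE0-D3(BJ)/def2-TZVP and 17.5 kcal/mol at ωB97X-D/6-311+G(d,p).

B: What about the whole step, from the charged reactant to the neutral product?

A: The step has a -43.3 kcal/mol reaction energy in electronic energy between the reactant and the product, each at its lowest located minimum at B3LYP-D3(BJ)/def2-SVP in the gas phase. Next in the same order comes a -43.6 kcal/mol reaction energy in electronic energy between the reactant and the product, each at its lowest located minimum at B3LYP/6-31G(d)//B3LYP-D3(BJ)/def2-SVP in the gas phase. Then stands a -44.1 kcal/mol reaction energy in electronic energy between the reactant and the product, each at its lowest located minimum at B3LYP-D3(BJ)/6-31G(d)//B3LYP-D3(BJ)/def2-SVP in the gas phase.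

B: And the remaining two levels?

A: The calculation gives a -43.6 kcal/mol reaction energy in electronic energy between the reactant and the product, each at its lowest located minimum at PBE0-D3(BJ)/def2-TZVP//B3LYP-D3(BJ)/def2-SVP in the gas phase, and then a -45.5 kcal/mol reaction energy in electronic energy between the reactant and the product, each at its lowest located minimum at ωB97X-D/6-311+G(d,p)//B3LYP-D3(BJ)/def2-SVP in the gas phase.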